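`CC(C)[C:10]1=[C:7](Cl)[C:9](=[O:4])[C:1](=[O:5])[O:6]1>>CC(C)[C:10]([C:7](Cl)=[C:9]=[O:4])=[O:6].[C-:1]#[O+:5]`

`FC(F)(F)O[C:10]1=[C:7](Cl)[C:9](=[O:4])[C:1](=[O:5])[O:6]1>>[O+:5]#[C-:1].FC(F)(F)O[C:10](=[O:6])[C:7](Cl)=[C:9]=[O:4]`

As drawn, from left to right, either reaction is a loss of carbon monoxide from a furan-2,3-dione to an alpha-oxoketene.

What stays the same in the isopropyl member and the trifluoromethoxy member is the ring: five atoms, one of them oxygen, carrying two neighbouring carbonyl groups and one chlorine. Number the ring by its labels and it runs O6, C1, C9, C7, C10, then back to O6. C1 bears O5, C9 bears O4, and C7 bears the chlorine. In both members two bonds break, O6-C1 and C1-C9, and no bond between new partners forms. That cuts C1 out of the ring, and it leaves with O5 as carbon monoxide, with C1-O5 rising to a triple bond. The ring is open now, and the rest of the molecule is a chain. C7-C10 drops to a single bond. O6-C10 rises to a double bond, which makes a carbonyl at C10. C9-C7 rises to a double bond, which gives the ketene end, with O4 on C9 and the chlorine on C7. The one group that differs sits on C10: an isopropyl group, joined through carbon, or a trifluoromethoxy group, joined through oxygen. It stays on C10 throughout. C10 loses no bond outright, but both of its ring bonds change, and it is bonded to O6, the atom that loses C1. The products are carbon monoxide and the open alpha-oxoketene, which has a ketone carbonyl at C10 in the isopropyl member and an ester carbonyl there in the trifluoromethoxy member.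

No lower barrier is named where the two lie within 1.0 kcal/mol; either member's barrier starts from the reactant at its lowest located minimum; the numbers compared are electronic energies in the gas phase; the energies at both levels rest on the geometries optimised at B3LYP-D3(BJ)/def2-SVP.

For the isopropyl member the barrier at M06-2X/def2-TZVP is 31.9 kcal/mol, for the trifluoromethoxy member it is 18.1 kcal/mol; between the two lies a gap of 13.8 kcal/mol, the trifluoromethoxy member being the lower.

The isopropyl member comes to a barrier of 31.0 kcal/mol at ωB97M-V/def2-TZVP, the trifluoromethoxy member to one of 17.3 kcal/mol: the two lie 13.7 kcal/mol apart, and the trifluoromethoxy member has the lower barrier.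

With the change of level the isopropyl member's barrier moves by -0.9 kcal/mol and the trifluoromethoxy member's by -0.8 kcal/mol; the trifluoromethoxy member's barrier less the isopropyl member's makes a gap of -13.8 kcal/mol before the change and of -13.7 kcal/mol after, a move of 0.1 kcal/mol.

Taking the counted pairs of the class together, 345 pairs of 238 reactions, barriers move by 1.2 kcal/mol in the median, gaps by 0.2 kcal/mol, each taken without its sign; in eight of ten pairs the gap moves by 0.6 kcal/mol at most; of the 196 pairs whose gap is called at M06-2X/def2-TZVP, the order at ωB97M-V/def2-TZVP is the same in 186, the reverse in none and too close to call in 10; the count takes in this pair too.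

Should a further pair of this class come up, carry the gap over from M06-2X/def2-TZVP to ωB97M-V/def2-TZVP unchanged and allow 0.6 kcal/mol, which covers eight cases of ten; against a gap's 0.2 kcal/mol, a barrier's own median move is 1.2 kcal/mol: twice as much or more; these numbers are on the change of level alone, not on how true either level is.

This pair's own move of the gap, 0.1 kcal/mol, lies within the 0.6 kcal/mol that covers eight cases of ten; the pair's order holds: the trifluoromethoxy member has the lower barrier at M06-2X/def2-TZVP and at ωB97M-V/def2-TZVP.

How often such an estimate holds was counted on some computed cases of the class; for further cases it may hold less often.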